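`CC(C)(c1cc(F)cc(F)c1)[C:9]#[CH:7].C[B:3](Cl)[Cl:2]`

I need C9-B3 and C7-Cl2 made and B3-Cl2 broken, and I write the reaction down: `CC(C)(c1cc(F)cc(F)c1)[C:9]#[CH:7].C[B:3](Cl)[Cl:2]>>CC(C)(c1cc(F)cc(F)c1)/[C:9](=[CH:7]/[Cl:2])[B:3](C)Cl`. As drawn, from left to right, this step is a haloboration of an alkyne, boron and the halogen adding to one side over four centres.

Now I read the atoms one by one. C7 is the terminal alkyne carbon and carries one hydrogen. C9 is the inner alkyne carbon. It is joined to a carbon that bears two methyl groups and a phenyl ring with two fluorines. B3 carries a methyl group and two chlorines, and Cl2 is one of those chlorines. C9-C7 is drawn triple on the left and double on the right. On the right, B3 is bound to C9 and Cl2 is bound to C7. C7 keeps its hydrogen. B3 keeps its methyl group and its other chlorine, so boron has three bonds on both sides: it trades Cl2 for C9. The ring and the methyl groups on the quaternary carbon are drawn alike on both sides. Two bonds form and one breaks, so I have three bonds to follow.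

Three things stay open for me: how high the climb is, where its top lies, and how the bonds keep pace with each other. I fix my terms now. The level is B3LYP-D3(BJ)/def2-SVP in the gas phase, the energies are given in electronic energy and a barrier is counted from the complex of the two partners, unless something else is named. Bond orders are Wiberg bond orders in the IAO basis.

I walk the path now, with my eye on C9 and B3. 25% of the way along the stretch of the path in which the bonds change, the electronic energy at B3LYP-D3(BJ)/def2-SVP in the gas phase lies 20.6 kcal/mol above the complex of the two partners; C9-B3 measures 2.01 Å (bond order 0.34), C7-Cl2 measures 2.63 Å (0.04), B3-Cl2 measures 1.86 Å (0.94).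

Where does the transition state lie in the changes at C9, C7 and B3? 39% of the stretch of the path in which the bonds change lies before the transition state. Judged by how far the bond changes have come, the transition state is early.

How high is the barrier to making C9-B3 and C7-Cl2? The calculation gives a barrier of 23.7 kcal/mol at B3LYP-D3(BJ)/def2-SVP in the gas phase, in electronic energy, above the complex of the two partners. Right beside it stands a barrier of 25.3 kcal/mol at ωB97M-V/def2-TZVP//B3LYP-D3(BJ)/def2-SVP in the gas phase, in electronic energy, above the complex of the two partners.

Which new bond has come further at that saddle point, C9-B3 or C7-Cl2? At the transition state, C9-B3 is further along than C7-Cl2.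

And where does B3-Cl2 stand against C9-B3 there? At the transition state, B3-Cl2 is less advanced than C9-B3.

Do C7-Cl2 and B3-Cl2 change together or one after the other? Along the path C7-Cl2 and B3-Cl2 change together. Along the path the bonds change in one stage.

Now I turn to Cl2 and its two neighbours, B3 and C7. 98% of the way along the stretch of the path in which the bonds change, the electronic energy at B3LYP-D3(BJ)/def2-SVP in the gas phase lies 5.5 kcal/mol below the complex of the two partners; C9-B3 measures 1.57 Å (bond order 0.94), C7-Cl2 measures 1.78 Å (0.99), B3-Cl2 measures 2.68 Å (0.12).

From the point at 98% of that stretch the energy has 3.9 kcal/mol yet to fall to the minimum at the product end of the path. The computed step carries a -9.4 kcal/mol reaction energy at B3LYP-D3(BJ)/def2-SVP in the gas phase, in electronic energy, between the minima at the two ends of the path.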